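Start with what you can read off the drawing. On one side you have `C=C[N:4]=[N+:9]=[N-:2]`, a chain of three nitrogens with a vinyl group on N4, N9 in the middle and N2 bare at the open end. On the other side you have `C1C[CH:1]=[C:8](C2OCCO2)C1`, a five-membered carbon ring with one double bond, between C1 and C8. What sits on those two carbons? C1 carries a hydrogen. C8 carries none: it is bonded to two ring carbons and to the cyclic acetal group, a second five-membered ring that holds two oxygens.

How many ways can these two molecules join end to end? Two, and the bonds that form tell them apart. Begin with path 2: `C=C[N:4]=[N+:9]=[N-:2].C1C[CH:1]=[C:8](C2OCCO2)C1>>C=C[N:4]1[N:9]=[N:2][C@H:1]2CCC[C@@:8]12C1OCCO1`. Here N4-C8 forms and N2-C1 forms, and the vinyl-bearing nitrogen ends up bonded to the acetal-bearing carbon. Now path 1: `C=C[N:4]=[N+:9]=[N-:2].C1C[CH:1]=[C:8](C2OCCO2)C1>>C=C[N:4]1[N:9]=[N:2][C@:8]2(C3OCCO3)CCC[C@H:1]12`. Here N4-C1 forms and N2-C8 forms, and the acetal-bearing carbon ends up bonded to the terminal nitrogen. In both paths C1-C8 drops to a single bond, and so does N4-N9.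

Which way would you lean from the structures alone? The forecaster reasoned that electrons would flow from the alkene into the azide. It thought that N2 would accept them best and that C1 would be the alkene carbon to pair with it. The forecaster thought that this electronic argument alone spoke for N2 bonding to C1. The forecaster argued that the acetal group on C8 would flatten this polarization. It reasoned that path 2 would bring the substituted N4 onto an already loaded C8. It thought that path 1 would pair the substituted N4 with C1 and the lean N2 with C8. The forecaster judged that this second argument would outweigh the first. The forecaster expected that path 1 would have the lower barrier, and it guessed at the size of the gap too.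

One convention for all that comes: unless the sentence names something else, read every energy as electronic energy at ωB97M-V/def2-TZVP on geometries from B3LYP-D3(BJ)/def2-SVP in the gas phase and every barrier as measured from the separated molecules. Now the barriers: the blind forecast that path 1 would have the lower barrier does not hold: the barrier in electronic energy above the separated molecules at ωB97M-V/def2-TZVP//B3LYP-D3(BJ)/def2-SVP in the gas phase on path 2, 16.1 kcal/mol, is lower than that on path 1, 17.8 kcal/mol. And the size of the gap? The blind forecast of 1.5 kcal/mol for the gap by which path 1 would lie below the other, both barriers taken in electronic energy above the separated molecules at ωB97M-V/def2-TZVP//B3LYP-D3(BJ)/def2-SVP in the gas phase, came out 3.2 kcal/mol too large.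

Put the two paths next to each other and you can state the result in one line: the barrier in electronic energy above the separated molecules at ωB97M-V/def2-TZVP//B3LYP-D3(BJ)/def2-SVP in the gas phase of path 2 lies 1.7 kcal/mol below that of path 1, and path 2 is favoured over path 1, of the paths computed.

Now walk along each path to its saddle point. At each one the reacting atoms form a ring of five atoms: N4, N9, N2, C1 and C8. Before you judge how much the bonds have changed, one definition: by bond order is meant the Wiberg bond order in the IAO basis, at B3LYP-D3(BJ)/def2-SVP. Where on the path do the saddle points stand? The transition state is early in both paths.

Next, the forming bonds, path by path. Take path 2, where the vinyl-bearing nitrogen meets the acetal-bearing carbon: N4-C8 at the transition state of path 2, 2.22 Å, is longer than N2-C1, 2.16 Å. Path 1 swaps the partners, and the vinyl-bearing nitrogen meets the carbon with the hydrogen: N4-C1 at the transition state of path 1, 2.21 Å, is longer than N2-C8, 2.16 Å. How do the two saddle points compare overall? The two paths are about the same in the mean share of their change in bond order that the two forming bonds have made and the synchronicity, all at the transition state.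

Follow both paths on to their ends. Each closes a five-membered ring of N4, N9, N2, C1 and C8 onto the carbon ring, and the two products are `C=CN1N=N[C@H]2CCC[C@]21C1OCCO1` and `C=CN1N=N[C@]2(C3OCCO3)CCC[C@H]12`. What separates them in energy? The reaction energy in electronic energy between the separate, relaxed molecules of the two sides at ωB97M-V/def2-TZVP//B3LYP-D3(BJ)/def2-SVP in the gas phase on path 2, -37.3 kcal/mol, is higher than that on path 1, -39.8 kcal/mol.

Finally, the barriers at the geometry's own level: the barrier in electronic energy above the separated molecules at B3LYP-D3(BJ)/def2-SVP in the gas phase on path 2, 8.8 kcal/mol, is lower than that on path 1, 10.8 kcal/mol.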